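In `Br[c:6]1[cH:7][cH:2]o[cH:8]1` the five-membered ring holds one oxygen flanked by C2 and C8; the bromine sits on C6, next to C8, and C7 carries only hydrogen. In `[CH2:5]=[CH:1][N+](=O)[O-]` the nitro group stands on C1, and C5 is a methylene end. In the step `Br[c:6]1[cH:7][cH:2]o[cH:8]1.O=[N+]([O-])[CH:1]=[CH2:5]>>O=[N+]([O-])[C@@H:1]1[C@@H:2]2O[C@@H:8]([C:6](Br)=[CH:7]2)[CH2:5]1` the bonds C2-C1 and C8-C5 form, C1-C5 drops to a single bond, and C7-C6 rises to a double bond, so a bicyclic product with an oxygen bridge results. At the exo transition state the reacting atoms form a ring of six atoms.

From the structures the forecaster reasoned that the nitro group makes the alkene a good match for the oxygen-bearing diene. It reasoned that the bromine would change the climb only slightly, since it stands on no bonding terminus. The forecaster expected the furan to pay for giving up its ring stabilisation, and that this would keep the climb from being small. For the reaction energy the forecaster argued that two new sigma bonds replace two pi bonds, but that the same price should limit the energy released.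

For what comes next, energies are given in electronic energy at ωB97M-V/def2-TZVP//B3LYP-D3(BJ)/def2-SVP in the gas phase, unless something else is named, and a barrier is counted from the separated molecules. The saddle point then stands for a 15.9 kcal/mol barrier in electronic energy above the separated molecules at ωB97M-V/def2-TZVP//B3LYP-D3(BJ)/def2-SVP in the gas phase. On the height of the climb, the blind forecast of 18.5 kcal/mol for the barrier in electronic energy above the separated molecules at ωB97M-V/def2-TZVP//B3LYP-D3(BJ)/def2-SVP in the gas phase came out 2.6 kcal/mol too high. The product side lies at a reaction energy of -18.7 kcal/mol in electronic energy between the separate, relaxed molecules of the two sides at ωB97M-V/def2-TZVP//B3LYP-D3(BJ)/def2-SVP in the gas phase. The blind forecast of -12.0 kcal/mol for the reaction energy in electronic energy between the separate, relaxed molecules of the two sides at ωB97M-V/def2-TZVP//B3LYP-D3(BJ)/def2-SVP in the gas phase came out 6.7 kcal/mol too high.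

The same saddle point can be quoted in other kinds of energy. With vibrations at rest included, going from electronic energy to electronic energy with zero-point energy at B3LYP-D3(BJ)/def2-SVP in the gas phase raises the barrier, counted from the separated molecules, by 1.5 kcal/mol. For the thermal step, going from electronic energy to enthalpy at B3LYP-D3(BJ)/def2-SVP in the gas phase moves the barrier, counted from the separated molecules, by 0.9 kcal/mol, which counts as about the same. Next, going from electronic energy to free energy (harmonic, 1 atm) at B3LYP-D3(BJ)/def2-SVP in the gas phase raises the barrier, counted from the separated molecules, by 14.6 kcal/mol. The standard state of a free energy fixes the concentration or pressure to which every species is referred, one mole per litre being the convention for dissolved species. With the low modes treated after Grimme and that concentration chosen, the calculation arrives at a 29.1 kcal/mol barrier in free energy (low modes after Grimme, 1 M) above the separated molecules at ωB97M-V/def2-TZVP//B3LYP-D3(BJ)/def2-SVP in the gas phase.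

There remains the starting point of the count. The two partners can meet in a complex ahead of the saddle point, and from there the calculation finds a 20.8 kcal/mol barrier in electronic energy above the complex of the two partners at ωB97M-V/def2-TZVP//B3LYP-D3(BJ)/def2-SVP in the gas phase.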